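Let us start with what is on the board: `CCc1cccc[c:2]1[N+:6]#[C-:4]>>CCc1cccc[c:2]1[C:4]#[N:6]`. C2 is a ring carbon, and in the reactant it carries N6, with C4 at the far end of that unit. N6 bears a formal positive charge and C4 a formal negative one. The ethyl group stands on the ring carbon next to C2. On the right, C2 carries C4, and N6 is the terminal atom. So C2-N6 breaks and C2-C4 forms, and C4 and N6 are triply bonded on both sides.

As drawn, from left to right, this step is a rearrangement of an isocyanide to a nitrile.

The forecaster pictured the unit pivoting end over end while it stays attached to the ring. It reasoned that the bridged arrangement and the partial bond breaking should be the main cost. It expected the neighbouring ethyl group to leave the barrier close to that of the parent aryl case. The forecaster argued that a stronger carbon-carbon sigma bond to C2 should replace a weaker carbon-nitrogen one. It also expected the loss of the charge separation to make the step release energy.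

Before any energy goes on the board, we fix one convention: barriers are counted from the reactant at its lowest located minimum; unless something else is named they are given in electronic energy, in the gas phase, at ωB97M-V/def2-TZVP//B3LYP-D3(BJ)/def2-SVP. The calculation arrives at a 36.9 kcal/mol barrier in electronic energy above the reactant at its lowest located minimum at ωB97M-V/def2-TZVP//B3LYP-D3(BJ)/def2-SVP in the gas phase. The blind forecast of 37.0 kcal/mol for the barrier in electronic energy above the reactant at its lowest located minimum at ωB97M-V/def2-TZVP//B3LYP-D3(BJ)/def2-SVP in the gas phase came out 0.1 kcal/mol too high, which counts as a hit.

Where do we count from? The path has its own minimum at the reactant end, and from that point we write down a 36.9 kcal/mol barrier in electronic energy above the minimum at the reactant end of the path at ωB97M-V/def2-TZVP//B3LYP-D3(BJ)/def2-SVP in the gas phase.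

Now we keep the geometries and vary the level. With the saddle point and the minima on both sides kept as optimised at B3LYP-D3(BJ)/def2-SVP, the barrier in electronic energy above the reactant at its lowest located minimum in the gas phase comes to 42.0 kcal/mol at B3LYP-D3(BJ)/def2-SVP, 38.7 kcal/mol at B3LYP-D3(BJ)/6-31G(d), 42.0 kcal/mol at ωB97X-D/def2-SVP and 36.9 kcal/mol at ωB97M-V/def2-TZVP. We note the differences beside those entries. Set against B3LYP-D3(BJ)/def2-SVP, B3LYP-D3(BJ)/6-31G(d)//B3LYP-D3(BJ)/def2-SVP lowers the barrier, counted from the reactant at its lowest located minimum, by 3.3 kcal/mol, both in electronic energy in the gas phase. On the next line of the board, set against B3LYP-D3(BJ)/def2-SVP, ωB97X-D/def2-SVP//B3LYP-D3(BJ)/def2-SVP moves the barrier, counted from the reactant at its lowest located minimum, by 0.0 kcal/mol, which counts as about the same, both in electronic energy in the gas phase.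

That leaves the energy of the whole step. For the two sides, the calculation gives a -19.8 kcal/mol reaction energy in electronic energy between the separate, relaxed molecules of the two sides at ωB97M-V/def2-TZVP//B3LYP-D3(BJ)/def2-SVP in the gas phase. The blind forecast of -22.0 kcal/mol for the reaction energy in electronic energy between the separate, relaxed molecules of the two sides at ωB97M-V/def2-TZVP//B3LYP-D3(BJ)/def2-SVP in the gas phase came out 2.2 kcal/mol too low.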